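Six atoms form the ring in which the bonds change at the transition state of `CO[C:2](=[CH2:4])[O:7][CH2:1][C:3]#[C:8]c1cccc(C#N)c1>>CO[C:2]([CH2:4][C:8](c1cccc(C#N)c1)=[C:3]=[CH2:1])=[O:7]`. Going round it, C4 is the methylene end of the carbon-carbon double bond, C2 carries the methoxy group and O7, O7 is joined to C1, C1 to C3, and C3 to C8, the alkyne carbon that bears the aryl ring with its cyano group. As drawn, from left to right, this step is a propargyl Claisen-type [3,3]-sigmatropic rearrangement to an allene. Across the ring, C4-C8 forms and O7-C1 breaks. C4-C2 drops to a single bond and C2-O7 rises to a double bond, which leaves an ester group at C2. In the drawn product, C1-C3 rises to a double bond and C3-C8, drawn triple in the reactant, is a double bond as well, so C1, C3 and C8 make up the allene.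

How high does the saddle point lie on the way there? From which point is that height counted? How far does the figure move when the same geometries meet other levels of theory, and how far when a continuum solvent is added?

Throughout, energies are given in electronic energy at ωB97M-V/def2-TZVP//B3LYP-D3(BJ)/def2-SVP in the gas phase and a barrier is counted from the reactant at its lowest located minimum, unless something else is named. The step faces a barrier of 25.2 kcal/mol above the reactant at its lowest located minimum, in electronic energy at ωB97M-V/def2-TZVP//B3LYP-D3(BJ)/def2-SVP in the gas phase. Any such figure depends on its zero. The reactant end of the path is a minimum in its own right, and the same saddle point can be counted from there. From that starting point the step shows a barrier of 23.2 kcal/mol above the minimum at the reactant end of the path, in electronic energy at ωB97M-V/def2-TZVP//B3LYP-D3(BJ)/def2-SVP in the gas phase.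

The level of theory is the next question. Across the levels in the calculation, with the saddle point and the minima on both sides kept as optimised at B3LYP-D3(BJ)/def2-SVP, the barrier in electronic energy above the reactant at its lowest located minimum in the gas phase comes to 20.6 kcal/mol at B3LYP-D3(BJ)/def2-SVP, 17.6 kcal/mol at B3LYP-D3(BJ)/6-31G(d), 25.8 kcal/mol at M06-2X/6-311+G(d,p), 27.2 kcal/mol at M06-2X/def2-TZVP and 25.2 kcal/mol at ωB97M-V/def2-TZVP. Each figure can also be read as a shift. In one direction, set against B3LYP-D3(BJ)/def2-SVP, B3LYP-D3(BJ)/6-31G(d)//B3LYP-D3(BJ)/def2-SVP lowers the barrier, counted from the reactant at its lowest located minimum, by 3.0 kcal/mol; both barriers are in electronic energy in the gas phase. In the other direction, set against B3LYP-D3(BJ)/def2-SVP, M06-2X/6-311+G(d,p)//B3LYP-D3(BJ)/def2-SVP raises the barrier, counted from the reactant at its lowest located minimum, by 5.2 kcal/mol; both barriers are in electronic energy in the gas phase. Likewise, set against B3LYP-D3(BJ)/def2-SVP, M06-2X/def2-TZVP//B3LYP-D3(BJ)/def2-SVP raises the barrier, counted from the reactant at its lowest located minimum, by 6.6 kcal/mol; both barriers are in electronic energy in the gas phase.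

The medium comes last. For one solvent, going from the gas phase to a conductor-like polarizable continuum model of toluene at B3LYP-D3(BJ)/def2-SVP, in electronic energy, moves the barrier, counted from the reactant at its lowest located minimum, by 0.1 kcal/mol: the two values count as about the same. Alongside that, going from the gas phase to the SMD (solvation model based on density) continuum model of toluene at B3LYP-D3(BJ)/def2-SVP, in electronic energy, moves the barrier, counted from the reactant at its lowest located minimum, by 0.3 kcal/mol: the two values count as about the same. For the other solvent, going from the gas phase to a conductor-like polarizable continuum model of acetonitrile at B3LYP-D3(BJ)/def2-SVP, in electronic energy, moves the barrier, counted from the reactant at its lowest located minimum, by 0.3 kcal/mol: the two values count as about the same. In turn, going from the gas phase to the SMD (solvation model based on density) continuum model of acetonitrile at B3LYP-D3(BJ)/def2-SVP, in electronic energy, moves the barrier, counted from the reactant at its lowest located minimum, by 0.5 kcal/mol: the two values count as about the same.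

The path leads to the allene `C=C=C(CC(=O)OC)c1cccc(C#N)c1`. The step has a reaction energy that comes to -42.0 kcal/mol between the minima at the two ends of the path, in electronic energy at B3LYP-D3(BJ)/def2-SVP in the gas phase. It also has a reaction energy that comes to -40.8 kcal/mol between the minima at the two ends of the path, in electronic energy at ωB97M-V/def2-TZVP//B3LYP-D3(BJ)/def2-SVP in the gas phase.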